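Bonds to make and break, read by label off `COC[N+:1]([CH-:8][CH:9]=[CH2:7])=[CH2:6]>>COC[N:1]1[CH:8]=[CH:9][CH2:7][CH2:6]1`: C6-C7 is the one to make, none is marked to break outright, and C8-C9, N1-C6 and C9-C7 are the ones that change order.

The step drawn here, read from left to right, is a 1,5-electrocyclisation of a C-vinyl azomethine ylide.

Start with the reactant, `[CH2:7]=[CH:9][CH-:8][N+:1](=[CH2:6])COC`, an open chain of five atoms running C6, N1, C8, C9, C7. C6 is a methylene end, double-bonded to N1. N1 carries the formal positive charge, and its other two bonds go to C8 and to a methoxymethyl group. C8 carries the formal negative charge and one hydrogen. It is single-bonded to C9, which also has one hydrogen. C9 is double-bonded to C7, the second methylene end. The two formal charges cancel, so the molecule as drawn is neutral overall. The reacting atoms carry hydrogens and nothing else, apart from the methoxymethyl group on N1, and the bonds inside that group are unchanged from one side of the drawing to the other.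

Now the changes, as drawn. C6-C7 forms, joining the two ends of the chain. N1-C6 drops to a single bond. C9-C7 drops to a single bond as well. C8-C9 rises to a double bond.

The product, `COC[N:1]1[CH:8]=[CH:9][CH2:7][CH2:6]1`, has a new five-membered ring containing one nitrogen, closed by C6-C7. Its one double bond lies between C8 and C9, C6 and C7 are ring methylene carbons, and N1 and C8 have lost their formal charges.

Electronic energies in the gas phase, barriers from the reactant at its lowest located minimum; both levels on geometries from B3LYP-D3(BJ)/def2-SVP.

This step's barrier is 10.7 kcal/mol at B3LYP-D3(BJ)/def2-SVP and 11.5 kcal/mol at B3LYP-D3(BJ)/def2-TZVP: it moves by +0.8 kcal/mol.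

In its class, 93 steps computed alike, the same change comes to +0.5 kcal/mol in the median and to between +0.3 kcal/mol and +1.0 kcal/mol in eight of ten: this step lies inside that span.

Between B3LYP-D3(BJ)/def2-SVP and B3LYP-D3(BJ)/def2-TZVP the class's median move is small, +0.5 kcal/mol: on a next step of this class computed alike it is the allowance that counts: 0.5 kcal/mol around the barrier at B3LYP-D3(BJ)/def2-SVP with the median added, as in eight of ten or more of these steps.

This step's own sum, 11.2 kcal/mol, misses its barrier at B3LYP-D3(BJ)/def2-TZVP by 0.3 kcal/mol: within the allowance; taken as it is, the barrier at B3LYP-D3(BJ)/def2-SVP misses that at B3LYP-D3(BJ)/def2-TZVP by 0.8 kcal/mol; this step is itself among the 93 steps counted.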